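`C[Si](C)(C)C[C:8]1=[CH:5][C@H:1](C)[O:2]1>>C[Si](C)(C)C[C:8](/[CH:5]=[CH:1]/C)=[O:2]`

`C[C@H:1]1[CH:5]=[C:8](c2c(F)c(F)c(F)c(F)c2F)[O:2]1>>C/[CH:1]=[CH:5]/[C:8](c1c(F)c(F)c(F)c(F)c1F)=[O:2]`

The two reactions drawn here belong to one class: read from left to right, each is a four-electron ring opening of a 2H-oxete.

The (trimethylsilyl)methyl member and the pentafluorophenyl member start from the same four-membered ring of three carbons and one oxygen, with a carbon-carbon double bond inside it. In both, C1 carries a methyl group and a hydrogen and is bonded to O2 and C5. C5 carries a hydrogen and is double-bonded to C8, and C8 closes the ring through its bond to O2.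

The bond that breaks is O2-C1, and no bond forms between atoms that were apart. O2-C8 rises to a double bond, giving a carbonyl. C5-C1 rises to a double bond. C8-C5 drops to a single bond. C1 is a stereocentre as drawn and is no longer one in the product.

The one group that is changed sits on C8. This is a reacting atom: O2-C8 and C8-C5 both change order there, and it stands next to O2, though it is neither end of the breaking bond. In the (trimethylsilyl)methyl member, C8 bears a methylene carbon, and that carbon carries the trimethylsilyl group. In the pentafluorophenyl member, C8 bears a benzene ring directly, with fluorine on all five of its free carbons.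

Each product is an open-chain enone. The carbonyl carbon C8 keeps the changed group on one side and has the C5-C1 alkene on the other, drawn trans and ending in the methyl group.

No lower barrier is named where the two lie within 1.0 kcal/mol; for either member a barrier is the height above the reactant at its lowest located minimum; each structure is the one optimised at B3LYP-D3(BJ)/def2-SVP, whatever the level of its energy; the kind of energy and the medium stay the same throughout: electronic energy, in the gas phase.

At B3LYP-D3(BJ)/def2-SVP the calculation gives 22.3 kcal/mol for the (trimethylsilyl)methyl member and 23.5 kcal/mol for the pentafluorophenyl member; between the two lies a gap of 1.2 kcal/mol, the (trimethylsilyl)methyl member being the lower.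

At B3LYP-D3(BJ)/def2-TZVP the barrier is 20.6 kcal/mol for the (trimethylsilyl)methyl member and 21.8 kcal/mol for the pentafluorophenyl member; the gap is 1.2 kcal/mol, and the lower barrier is the (trimethylsilyl)methyl member's.

The (trimethylsilyl)methyl member's barrier moves by -1.7 kcal/mol from B3LYP-D3(BJ)/def2-SVP to B3LYP-D3(BJ)/def2-TZVP, the pentafluorophenyl member's by -1.7 kcal/mol; the gap, the pentafluorophenyl member's barrier less the (trimethylsilyl)methyl member's, stays at +1.2 kcal/mol: no move, to the tenth.

Taking the counted pairs of the class together, 368 pairs of 264 reactions, the sizes of the moves have these medians: 1.8 kcal/mol for a barrier, 0.3 kcal/mol for a gap; for eight of ten gaps the move is 0.6 kcal/mol or less; counted over the 296 pairs whose gap is called at B3LYP-D3(BJ)/def2-SVP: the same order at B3LYP-D3(BJ)/def2-TZVP in 291, the other order in none, too close to call in 5; the count holds this pair too.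

Where a further pair of the class comes in, the gap at B3LYP-D3(BJ)/def2-SVP carries over to B3LYP-D3(BJ)/def2-TZVP as it is, within 0.6 kcal/mol in eight cases of ten; the barriers themselves move at least twice as far: 1.8 kcal/mol in the median against 0.3 kcal/mol; how true either level is lies outside these numbers.

This pair's gap moves by 0.0 kcal/mol, within the 0.6 kcal/mol that eight of ten keep; and the order stands: the lower barrier is the (trimethylsilyl)methyl member's at B3LYP-D3(BJ)/def2-SVP and at B3LYP-D3(BJ)/def2-TZVP.

How often such an estimate holds was counted on some computed cases of the class; for further cases it may hold less often.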